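`C/[N:3]=[N+:2](\C)[N-:1]C.[CH2:4]=[CH2:6]>>C[N:3]1[N:2](C)[N:1](C)[CH2:6][CH2:4]1`

`C/[N:3]=[N+:2](\C)[N-:1]c1ccccc1.[CH2:4]=[CH2:6]>>C[N:3]1[N:2](C)[N:1](c2ccccc2)[CH2:6][CH2:4]1`

The two reactions drawn here belong to one class: read from left to right, each is a 1,3-dipolar cycloaddition of an azimine to an alkene.

The single change between the two structures stands on N1: the methyl member carries a methyl group there, the phenyl member a phenyl group bonded through one of its ring carbons. Everything else in the drawings is shared. Each azimine is an open chain of three nitrogens, N1, N2 and N3. N2 is the central atom, with a formal positive charge and a methyl group of its own; N1 has a formal negative charge; N3 carries a methyl group and is joined to N2 by a double bond. The partner in each reaction is ethene, whose two methylene ends, C4 and C6, are linked by a double bond. Two bonds form: N3-C4 closes at one end of the azimine and N1-C6 at the other. N3-N2 drops to a single bond, and C4-C6 drops to a single bond. The changed group stands directly on a reacting atom: N1 is one end of the new bond N1-C6. The products are saturated five-membered rings of N1, N2, N3, C4 and C6, with a methyl group on N2 and another on N3; N1 bears the methyl group in the methyl member's product and the phenyl group in the phenyl member's.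

At 1.0 kcal/mol or less a gap counts as too close to call; one set of geometries, from B3LYP-D3(BJ)/def2-SVP, serves both kinds of energy, and the harmonic frequencies come from there too; the numbers compared are barriers at B3LYP-D3(BJ)/def2-SVP in the gas phase; a barrier means, for both members, the height above the separated molecules; for the free energies every molecule counts as an ideal gas at 1 atm and 298.15 K; the free energy, unlike the electronic energy, counts that two separate molecules give up free motion to reach one saddle point. For the methyl member the barrier in electronic energy is 14.2 kcal/mol, for the phenyl member it is 5.6 kcal/mol; the phenyl member's is the lower by 8.6 kcal/mol. In free energy, the methyl member has a barrier of 27.6 kcal/mol and the phenyl member one of 19.3 kcal/mol; the gap is 8.3 kcal/mol, and the lower barrier is the phenyl member's. The barriers move by +13.4 kcal/mol for the methyl member and by +13.7 kcal/mol for the phenyl member between electronic energy and free energy; with its sign, as the phenyl member's barrier less the methyl member's, the gap reads -8.6 kcal/mol and then -8.3 kcal/mol: a move of 0.3 kcal/mol. Taking the counted pairs of the class together, 189 pairs of 162 reactions, 15.6 kcal/mol is the median size of a barrier's move and 0.5 kcal/mol that of a gap's; eight of ten gaps move by 1.0 kcal/mol or less; counted over the 117 pairs whose gap is called in electronic energy: the same order in free energy in 98, the other order in none, too close to call in 19; this pair is one of those counted. When a further pair of the class is taken up, take the gap in electronic energy as the estimate of the gap in free energy, usually to within 1.0 kcal/mol; against a gap's 0.5 kcal/mol, a barrier's own median move is 15.6 kcal/mol: twice as much or more; what is counted is what the change of the kind of energy does to a pair's gap, not the error of the harmonic treatment. The gap of this pair moves by 0.3 kcal/mol, which lies within the 1.0 kcal/mol that covers eight cases of ten; and the order stands: the lower barrier is the phenyl member's in electronic energy and in free energy.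

How often such an estimate holds was counted on some computed cases of the class; for further cases it may hold less often.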